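The step as drawn is `C1C[C:2](=[O+:5][O-:9])C1.CC(C)CC[SH:8]>>CC(C)CC[S:8][C:2]1([O:5][OH:9])CCC1`. The step drawn here, read from left to right, is an addition of the S-H bond of a single thiol molecule across a carbonyl oxide, computed in the gas phase.

The carbonyl oxide is built on a four-membered carbocycle: C2 is a ring atom, its two ring neighbours are methylene groups, and a third methylene group closes the ring. C2 is double-bonded to O5, which bears a formal positive charge and is singly bonded to O9, which bears a formal negative charge. The thiol has S8 at the end of an open chain: S8 carries H8 and a methylene group, a second methylene group stands beyond it, and the chain ends in a carbon with two methyl groups. The product is a single molecule, a hydroperoxide in which the ring atom C2 bears both sulfur and oxygen. Two bonds are new on the product side, C2-S8 and O9-H8. S8-H8 is lost, H8 passing from S8 to O9. C2-O5 drops to a single bond. In the product S8 links C2 to the open chain, and neither O5 nor O9 bears a formal charge.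

Both levels are run on one set of geometries, from B3LYP-D3(BJ)/def2-SVP; by reaction energy is meant the difference between the separate, relaxed molecules of the two sides; electronic energies in the gas phase are used throughout. For this step the calculation gives a reaction energy of -50.5 kcal/mol at M06-2X/def2-TZVP and of -49.9 kcal/mol at ωB97M-V/def2-TZVP; that is a shift of +0.6 kcal/mol. In this class, with 92 steps counted, the median shift is +0.9 kcal/mol, with eight of ten between +0.7 kcal/mol and +1.2 kcal/mol; among those counted, this step lies under that span. On a further step of the class, the estimate of the reaction energy at ωB97M-V/def2-TZVP is the value at M06-2X/def2-TZVP plus 0.9 kcal/mol, allowing 0.3 kcal/mol (how far that span reaches from its median); the margin tells how well the one level can stand in for the other in this class, not how accurate either is. Applied to this step, the rule turns -50.5 kcal/mol into -49.6 kcal/mol (plus 0.9 kcal/mol), against -49.9 kcal/mol at ωB97M-V/def2-TZVP, a gap of 0.3 kcal/mol, inside the margin; if the 0.9 kcal/mol is left out, the gap comes to 0.6 kcal/mol; a step beyond the span's end nearer the median can still lie inside the margin, which is the span's longer side.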